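Let's start today with two dienes side by side, the chloro member `ClC1=CC=CC1` and the methoxy member `COC1=CC=CC1`. Each meets the same aldehyde, `O=CCc1ncco1`. Read the chloro reaction as drawn: `Cl[C:2]1=[CH:7][CH:4]=[CH:1]C1.c1coc(C[CH:3]=[O:6])n1>>Cl[C@@:2]12C[C@@H:1]([CH:4]=[CH:7]1)[C@H:3](Cc1ncco1)[O:6]2`.

Which bonds change? Two new bonds form in every member, C1-C3 and C2-O6. In the same step, C3-O6 drops to a single bond, C1-C4 drops to a single bond, C7-C2 drops to a single bond, and C4-C7 rises to a double bond. At the transition state, the reacting atoms C1, C4, C7, C2, O6 and C3 make up a ring of six atoms.

Where do the members differ? In one place only, the group on C2, and you can see that C2 is itself a reacting atom, the one that takes up O6. Now bring in the other two, the methyl member `C[C:2]1=[CH:7][CH:4]=[CH:1]C1` and the ethyl member `CC[C:2]1=[CH:7][CH:4]=[CH:1]C1`. You can sort all four by the atom that joins the group to C2: carbon in the methyl and ethyl members, oxygen in the methoxy member, chlorine in the chloro member.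

How high is each climb? What follows is electronic energy at ωB97M-V/def2-TZVP on geometries from B3LYP-D3(BJ)/def2-SVP in the gas phase, with each barrier counted from the separated molecules, wherever nothing else is named. Each member's transition state is the exo one; the endo paths are not compared here. In the calculation, in rising order of the barrier in electronic energy above the separated molecules at ωB97M-V/def2-TZVP//B3LYP-D3(BJ)/def2-SVP in the gas phase: the methoxy member, 13.0 kcal/mol; the ethyl member, 16.1 kcal/mol; the methyl member, 17.4 kcal/mol; the chloro member, 18.6 kcal/mol. Across the four you have a range of 5.6 kcal/mol between the lowest and the highest value of the barrier in electronic energy above the separated molecules at ωB97M-V/def2-TZVP//B3LYP-D3(BJ)/def2-SVP in the gas phase in the series.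

What else changes from member to member? Take the reaction energy. For the chloro reaction the calculation finds a reaction energy of -15.2 kcal/mol in electronic energy between the separate, relaxed molecules of the two sides at ωB97M-V/def2-TZVP//B3LYP-D3(BJ)/def2-SVP in the gas phase for the chloro member. The methoxy reaction comes with a reaction energy of -16.4 kcal/mol in electronic energy between the separate, relaxed molecules of the two sides at ωB97M-V/def2-TZVP//B3LYP-D3(BJ)/def2-SVP in the gas phase for the methoxy member. The methyl reaction shows a reaction energy of -16.1 kcal/mol in electronic energy between the separate, relaxed molecules of the two sides at ωB97M-V/def2-TZVP//B3LYP-D3(BJ)/def2-SVP in the gas phase for the methyl member. The ethyl reaction has a reaction energy of -16.3 kcal/mol in electronic energy between the separate, relaxed molecules of the two sides at ωB97M-V/def2-TZVP//B3LYP-D3(BJ)/def2-SVP in the gas phase for the ethyl member.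

Now a length, the forming C2-O6 distance. In rising order of the length of C2-O6 at the transition state: the ethyl member, 2.15 Å, and the methyl member, 2.15 Å, and the chloro member, 2.16 Å, about the same; the methoxy member, 2.27 Å. And the other forming bond? The optimised structures have C1-C3 measuring 1.94 Å at the transition state of the methoxy member and C1-C3 measuring 1.91 Å at the transition state of the chloro member.

How evenly do the two bonds change? The bond orders are of Wiberg's kind, in the IAO basis, at B3LYP-D3(BJ)/def2-SVP. In rising order of the synchronicity at the transition state: the methoxy member, 0.58; the chloro member, 0.70, and the methyl member, 0.72, and the ethyl member, 0.73, about the same.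

Which of the two new bonds has come further in our opening pair? At the transition state of the methoxy member, C1-C3 is further along than C2-O6, and on average the two forming bonds stand at 39% of their change in bond order at the transition state of the methoxy member. Turning to chlorine, at the transition state of the chloro member, C1-C3 is further along than C2-O6, and on average the two forming bonds stand at 43% of their change in bond order at the transition state of the chloro member.

Where on the path do you find these two saddle points? The transition state of the methoxy member is early, while the transition state of the chloro member is central.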